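Student: Can you walk me through `CC(C)(c1cc(F)cc(F)c1)[C:8]#[CH:4].C[B:3](Cl)[Cl:5]>>CC(C)(c1cc(F)cc(F)c1)/[C:8](=[CH:4]/[Cl:5])[B:3](C)Cl`, from the drawing onward?

Tutor: Gladly, and we begin with what the drawing shows. C8 is the inner alkyne carbon, and it carries a carbon bearing two methyl groups and a phenyl ring with two fluorines. C4 is the outer alkyne carbon, and it carries one hydrogen. B3 carries a methyl group and two chlorines, and Cl5 is one of those chlorines. The step drawn here, read from left to right, is a haloboration of an alkyne, boron and the halogen adding to one side over four centres. Partner A is `[CH:4]#[C:8]C(C)(C)c1cc(F)cc(F)c1`, which bears C4 and C8, and partner B is `C[B:3](Cl)[Cl:5]`, which bears B3 and Cl5.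

Reading across the arrow, two bonds form, C8-B3 and C4-Cl5, and B3-Cl5 breaks. C8-C4 is drawn triple on the left and double on the right. What stays open? How long are these bonds at the saddle point, how far has each come, and which partner gives up electrons?

Take the lengths. The optimised transition state has lengths of 1.75 Å for C8-B3 and 2.45 Å for C4-Cl5 and 1.96 Å for B3-Cl5 at the transition state. The product end of the path has a C8-B3 distance of 1.57 Å at the product end of the path and a C4-Cl5 distance of 1.75 Å. The reactant end has a B3-Cl5 distance of 1.77 Å at the reactant end of the path.

How far has each bond travelled in bond order? Bond orders are Wiberg bond orders in the IAO basis and charges are IAO charges, at B3LYP-D3(BJ)/def2-SVP. C8-B3 has covered 61% of the way to its product bond order at the transition state. Beside that, C4-Cl5 has covered 22% of the way to its product bond order, and B3-Cl5 has covered 36% of the way to its product bond order. How does C8-B3 stand against the other two? At the transition state, C4-Cl5 is less advanced than C8-B3, and at the transition state, B3-Cl5 is less advanced than C8-B3. Do the changes run as separate events? Along the path the bonds change in one stage, and along the path C4-Cl5 and B3-Cl5 change together. Where between reactant and product does the saddle point lie? The three forming and breaking bonds have made 40% of their change in bond order on average at the transition state, and the saddle point is early.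

Which partner gives electrons at this point? Partner A has given up 0.30 e of charge at the transition state, and partner B has taken up 0.30 e of charge at the transition state. Look at C4, with a charge of -0.24 e on C4 at the reactant end of the path set beside a charge of -0.01 e on C4 at the transition state. For Cl5, a charge of -0.07 e on Cl5 at the reactant end of the path stands beside a charge of -0.19 e on Cl5 at the transition state.

Now for the energy. What follows is electronic energy at ωB97M-V/def2-TZVP on geometries from B3LYP-D3(BJ)/def2-SVP in the gas phase, with each barrier counted from the separated molecules, wherever nothing else is named. How high is the climb to this saddle point? The calculation gives a 19.2 kcal/mol barrier at ωB97M-V/def2-TZVP//B3LYP-D3(BJ)/def2-SVP in the gas phase, in electronic energy, above the separated molecules. What does it cost, in electronic energy, to bend each partner into shape? The 17.0 kcal/mol of electronic energy to distort partner A, the 29.1 kcal/mol of electronic energy to distort partner B and the electronic interaction energy of -30.7 kcal/mol between them add up to the barrier of 15.4 kcal/mol in electronic energy above the separated molecules at B3LYP-D3(BJ)/def2-SVP in the gas phase. Where does the step end? It closes with a reaction energy of -13.7 kcal/mol at ωB97M-V/def2-TZVP//B3LYP-D3(BJ)/def2-SVP in the gas phase, in electronic energy, between the separate, relaxed molecules of the two sides.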